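A: The groups on the reacting atoms can be read off the drawing: `COc1ccc([C:3]2=[C:8](C)[CH2:5][O:2][C:7](=O)[CH2:1]2)cc1>>COc1ccc([C:3]([C:8](C)=[CH2:5])=[CH2:1])cc1.O=[C:7]=[O:2]`. C3 carries a para-methoxyphenyl group, C8 carries a methyl group, and a double bond joins these two carbons.

B: And the rest of the ring?

A: C8 is bonded to the methylene carbon C5, and C5 to the oxygen O2. O2 is bonded to the carbonyl carbon C7, C7 to the methylene carbon C1, and C1 back to C3.

B: So the reactant is a cyclic ester with six atoms in its ring, and the ring double bond lies across from the ester linkage?

A: Yes. On the right of the arrow stand the diene `C=C(C)C(=C)c1ccc(OC)cc1` and carbon dioxide, `O=C=O`.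

B: Which bonds have to go?

A: C1-C7 breaks and C5-O2 breaks. Both are single bonds of the ring, and C1 and C5 are each bonded to one carbon of the ring double bond.

B: What becomes of the others?

A: C1-C3 rises to a double bond, and C8-C5 rises to a double bond. C3-C8 drops to a single bond. O2-C7 rises to a double bond, and C7 departs with its two oxygens as carbon dioxide.

B: Where do the substituents end up?

A: The para-methoxyphenyl group stays on C3 and the methyl group stays on C8, and these are the two inner carbons of the diene. C1 and C5 become its two methylene ends. None of the bonds of the aryl ring is among those that change.

B: How high is the barrier of this step?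

A: Energies are electronic, at B3LYP-D3(BJ)/def2-SVP; the barrier is counted from the minimum at the reactant end of the path; each number in a solvent rests on single points at the gas-phase geometries and is set against the gas phase; 0.5 kcal/mol or less counts as about the same.

B: The calculation gives this step a barrier of 36.2 kcal/mol in the gas phase.

A: In acetonitrile the conductor-like model lowers the barrier by 3.4 kcal/mol and SMD lowers it by 2.2 kcal/mol.

B: In toluene the conductor-like model lowers the barrier by 1.8 kcal/mol and SMD lowers it by 0.7 kcal/mol.

A: In the conductor-like model the barrier comes out 1.6 kcal/mol lower in acetonitrile than in toluene.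

B: The charges are IAO charges.

A: The labelled atoms are C1, C3, C5, C7, C8 and O2, the ring atoms of the reactant as drawn; at them C1-C7 breaks, C5-O2 breaks, C1-C3 rises to a double bond, C8-C5 rises to a double bond, O2-C7 rises to a double bond, and C3-C8 drops to a single bond.

B: The labelled atoms bear 0.30 e more charge, whatever its sign, at the transition state than at the reactant end of the path.

A: Of every 100 steps computed alike whose labelled atoms bear over 0.10 e more charge, signs aside, at the transition state, acetonitrile in the conductor-like model lowers the barrier in 64, leaves it about the same in 20 and raises it in 16: this step is one of the 64 with the lower barrier; in SMD acetonitrile lowers this step's barrier.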